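Let us take the board slowly and begin with what is drawn: `C[N:5]([Cl:3])[B-:4]1([c:2]2ccncc2)OCCO1>>C[N:5]([B:4]1OCCO1)[c:2]1ccncc1.[Cl-:3]`. On the left, N5 carries a methyl group, the chlorine Cl3 and the boron B4. So N5 has three neighbours. B4 bears the formal negative charge and has four neighbours: N5, two oxygens and C2, a carbon of the pyridine ring. The ring nitrogen of the pyridine stands across that ring from C2, and it appears on neither list of changing bonds. The two oxygens are tied together by a two-carbon bridge. The ring closed in this way has five members.

Now the right-hand side. N5 again has three neighbours: the methyl group, B4 and C2. B4 has three neighbours, N5 and the two oxygens, and it is neutral as drawn. Cl3 stands alone as chloride and carries the negative charge. The nitrogen-boron bond is drawn on both sides, and so is the five-membered ring. Reading across the arrow, C2-N5 forms, C2-B4 breaks and N5-Cl3 breaks. As drawn, from left to right, this step is a shift of carbon from boron to nitrogen with loss of chloride.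

We want bond orders and energies from here on, so we fix our terms. The bond orders are of Wiberg's kind, in the IAO basis and the charges are IAO charges. The level is B3LYP-D3(BJ)/ma-def2-SVP (with p functions on hydrogen) in a conductor-like polarizable continuum model of tetrahydrofuran, the energies are given in electronic energy and a barrier is counted from the minimum at the reactant end of the path, unless something else is named; the geometries were optimised in that medium too. The path runs in one stage.

We now walk along the path from the reactant end, with our eyes on C2, N5 and Cl3: once 25% of the stretch of the path in which the bonds change lies behind, the electronic energy at B3LYP-D3(BJ)/ma-def2-SVP (with p functions on hydrogen) in a conductor-like polarizable continuum model of tetrahydrofuran has come to 12.7 kcal/mol above the minimum at the reactant end of the path; C2-N5 measures 2.21 Å (bond order 0.24), C2-B4 measures 1.74 Å (0.63), N5-Cl3 measures 2.38 Å (0.42).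

Where does the transition state lie? The transition state is reached at 28% of the stretch of the path in which the bonds change.

How high does it stand? The computed climb is a 12.8 kcal/mol barrier at B3LYP-D3(BJ)/ma-def2-SVP (with p functions on hydrogen) in a conductor-like polarizable continuum model of tetrahydrofuran, in electronic energy, above the minimum at the reactant end of the path. Beside it stands a 23.1 kcal/mol barrier at ωB97M-V/def2-TZVP//B3LYP-D3(BJ)/ma-def2-SVP (with p functions on hydrogen) in a conductor-like polarizable continuum model of tetrahydrofuran, in electronic energy, above the minimum at the reactant end of the path.

How far have the three bonds on our list come at the transition state? At the transition state the three forming and breaking bonds stand, on average, at 38% of their change in bond order; under 40% counts as early and over 60% as late, so it is early; the per cent of the stretch measures something else, the place on the way.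

We walk on and look again at C2, B4 and Cl3: once 76% of the stretch of the path in which the bonds change lies behind, the electronic energy at B3LYP-D3(BJ)/ma-def2-SVP (with p functions on hydrogen) in a conductor-like polarizable continuum model of tetrahydrofuran has come to 42.0 kcal/mol below the minimum at the reactant end of the path; C2-N5 measures 1.47 Å (bond order 1.00), C2-B4 measures 2.13 Å (0.08), N5-Cl3 measures 3.03 Å (0.01).

The point at 76% of that stretch is not the path's end: its energy stands 33.9 kcal/mol above the minimum at the product end of the path. The calculation gives a -75.9 kcal/mol reaction energy at B3LYP-D3(BJ)/ma-def2-SVP (with p functions on hydrogen) in a conductor-like polarizable continuum model of tetrahydrofuran, in electronic energy, between the minima at the two ends of the path. This step's reaction energy is better taken from ωB97M-V/def2-TZVP, which on the same geometries gives -66.8 kcal/mol.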